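All four paths start from the same two molecules, `C=C/[CH:4]=[N+:2](/C)[O-:9]` and `COC[C:8](C)=[CH2:3]`. In the nitrogen-bearing molecule, C4 carries a vinyl group and is doubly bonded to N2. N2 has a positive charge, a methyl group and a bond to O9, which has the negative charge. The other molecule is an alkene, with a methylene end at C3 and a substituted carbon at C8, which carries a methyl group and a methoxymethyl group. On every path, C4 and O9 each bond to one end of this alkene, and a ring of five atoms closes, with N2 and O9 bonded to each other. C4-N2 drops to a single bond. C8-C3 drops to a single bond as well.

Where do the paths part? Two of them join the substituted carbon to carbon: C4-C8 and O9-C3 form, giving `C=C[C@H:4]1[N:2](C)[O:9][CH2:3][C@:8]1(C)COC` on the exo path and `C=C[C@@H:4]1[N:2](C)[O:9][CH2:3][C@:8]1(C)COC` on the endo path. The other two join the substituted carbon to oxygen: C4-C3 and O9-C8 form, giving `C=C[C@@H]1C[C@](C)(COC)ON1C` on the endo path and `C=C[C@@H]1C[C@@](C)(COC)ON1C` on the exo path. Within each pair the new bonds are the same, and the names endo and exo tell the paths apart, with methyl as the reference group on the alkene. What do the transition states look like, and how high is each barrier?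

By bond order is meant the Wiberg bond order in the IAO basis, at B3LYP-D3(BJ)/def2-SVP. With that measure, how far have the new bonds come when the substituted carbon goes to carbon? The exo member has lengths of 2.23 Å for C4-C8 and 1.95 Å for O9-C3 at the transition state of the exo substituted carbon at carbon path. C4-C8 stands at 40% of its change in bond order, and O9-C3 stands at 47% of its change in bond order. The endo member shows lengths of 2.20 Å for C4-C8 and 1.97 Å for O9-C3 at the transition state of the endo substituted carbon at carbon path. C4-C8 stands at 42% of its change in bond order, and O9-C3 stands at 47% of its change in bond order. At the transition state of the endo substituted carbon at carbon path, O9-C3 and C4-C8 are about equally far along.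

And when the substituted carbon goes to oxygen? The endo member has lengths of 2.16 Å for C4-C3 and 2.07 Å for O9-C8 at the transition state of the endo substituted carbon at oxygen path. C4-C3 stands at 43% of its change in bond order, and O9-C8 stands at 40% of its change in bond order. At the transition state of the endo substituted carbon at oxygen path, C4-C3 and O9-C8 are about equally far along. The exo member shows lengths of 2.15 Å for C4-C3 and 2.08 Å for O9-C8 at the transition state of the exo substituted carbon at oxygen path. C4-C3 stands at 43% of its change in bond order, and O9-C8 stands at 39% of its change in bond order. In the calculation, C4-C3 and O9-C8 are about equally far along at the transition state of the exo substituted carbon at oxygen path.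

Where on its path does each transition state stand? In the optimised structures, the transition state is central in all four paths.

How high are the barriers from the common zero? Unless the sentence names something else, read every energy as electronic energy at ωB97M-V/def2-TZVP on geometries from B3LYP-D3(BJ)/def2-SVP in the gas phase and every barrier as measured from the separated molecules. Across the four paths, the calculation gives this order: in rising order of the barrier in electronic energy above the separated molecules at ωB97M-V/def2-TZVP//B3LYP-D3(BJ)/def2-SVP in the gas phase: the exo substituted carbon at oxygen path, 14.6 kcal/mol, and the endo substituted carbon at oxygen path, 15.2 kcal/mol, about the same; the endo substituted carbon at carbon path, 19.5 kcal/mol, and the exo substituted carbon at carbon path, 19.6 kcal/mol, about the same.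

What separates the two ways of joining the ends? Setting the two exo paths side by side, the barrier in electronic energy above the separated molecules at ωB97M-V/def2-TZVP//B3LYP-D3(BJ)/def2-SVP in the gas phase of the exo substituted carbon at oxygen path lies 5.0 kcal/mol below that of the exo substituted carbon at carbon path. Setting the exo substituted carbon at oxygen path beside the endo substituted carbon at carbon path, the barrier in electronic energy above the separated molecules at ωB97M-V/def2-TZVP//B3LYP-D3(BJ)/def2-SVP in the gas phase of the exo substituted carbon at oxygen path lies 4.9 kcal/mol below that of the endo substituted carbon at carbon path.

What separates endo from exo when the substituted carbon goes to oxygen? As computed, the barrier in electronic energy above the separated molecules at ωB97M-V/def2-TZVP//B3LYP-D3(BJ)/def2-SVP in the gas phase of the exo substituted carbon at oxygen path and that of the endo substituted carbon at oxygen path lie 0.6 kcal/mol apart, which counts as about the same. For this pair, the exo substituted carbon at oxygen path and the endo substituted carbon at oxygen path lie too close to name a winner.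

What reaction energy does each path come to? In rising order of the reaction energy in electronic energy between the separate, relaxed molecules of the two sides at ωB97M-V/def2-TZVP//B3LYP-D3(BJ)/def2-SVP in the gas phase: the endo substituted carbon at oxygen path, -34.2 kcal/mol; the exo substituted carbon at oxygen path, -32.1 kcal/mol; the endo substituted carbon at carbon path, -28.2 kcal/mol, and the exo substituted carbon at carbon path, -27.9 kcal/mol, about the same.

Does the reaction energy go along with the barrier here? Among the four paths, in every pair that differs in both, the lower barrier in electronic energy above the separated molecules at ωB97M-V/def2-TZVP//B3LYP-D3(BJ)/def2-SVP in the gas phase goes with the lower reaction energy between the separate, relaxed molecules of the two sides.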